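`C1CC[CH:6]=[N+:5]([O-:4])C1.C[C:3]#[C:9]CC#N`

Good morning, everyone; look at the two molecules with me. On the left you have a six-membered ring that holds one nitrogen, N5. N5 carries a formal positive charge, and it bears O4, which carries a formal negative charge. N5 is also double-bonded to C6, a ring carbon with a single hydrogen on it. What about the partner? It is an alkyne, with a triple bond that joins C3 and C9. C3 carries a methyl group. C9 carries a methylene group, and that methylene carries the cyano group. Here is the step as drawn, with the reacting atoms labelled: `C1CC[CH:6]=[N+:5]([O-:4])C1.C[C:3]#[C:9]CC#N>>C[C:3]1=[C:9](CC#N)[O:4][N:5]2CCCC[C@@H:6]21`.

The step drawn here, read from left to right, is a 1,3-dipolar cycloaddition of a nitrone to an alkyne.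

What must change? Read the right-hand side and you can tell. Two bonds form, C6-C3 and O4-C9. The product has a new five-membered ring, fused to the old six-membered one. Its atoms are O4, N5, C6, C3 and C9. C6-N5 drops to a single bond, C3-C9 is a double bond on the right, and the formal charges on N5 and O4 are gone.

You need two conventions for what comes next. Unless something else is named, an energy here is an electronic energy at B3LYP-D3(BJ)/def2-SVP in the gas phase and a barrier is counted from the complex of the two partners. Charges are IAO charges and bond orders are Wiberg bond orders in the IAO basis.

Now walk along the path with me, and keep your eye on the pairs C6-C3 and O4-C9. At 1% of the stretch of the path in which the bonds change, the electronic energy at B3LYP-D3(BJ)/def2-SVP in the gas phase is 8.8 kcal/mol above the complex of the two partners, with C6-C3 at 2.74 Å (bond order 0.05), O4-C9 at 2.49 Å (0.06).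

Where does the transition state lie? The transition state lies at 43% of the stretch of the path in which the bonds change.

How high is that saddle point? The calculation gives a barrier that comes to 17.9 kcal/mol in electronic energy above the complex of the two partners at B3LYP-D3(BJ)/def2-SVP in the gas phase. Right beside it stands a barrier that comes to 20.0 kcal/mol in electronic energy above the complex of the two partners at ωB97M-V/def2-TZVP//B3LYP-D3(BJ)/def2-SVP in the gas phase.

And how far have the two forming bonds come at that saddle point? The two forming bonds have made 32% of their change in bond order at the transition state, on average: by that measure (under 40% early, over 60% late) it is early; where it lies on the way, in per cent of the stretch, is another measure. Along the path the bonds change in one stage.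

Now go on down the other side and read C6-C3 and O4-C9 once again. At 73% of the stretch of the path in which the bonds change, the electronic energy at B3LYP-D3(BJ)/def2-SVP in the gas phase is 3.0 kcal/mol above the complex of the two partners, with C6-C3 at 1.88 Å (bond order 0.73), O4-C9 at 1.74 Å (0.71). The path goes on beyond the point at 73% of that stretch: the energy there is still 38.4 kcal/mol above the minimum at the product end of the path. The calculation gives a reaction energy that comes to -35.4 kcal/mol in electronic energy between the minima at the two ends of the path at B3LYP-D3(BJ)/def2-SVP in the gas phase.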